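Read the groups around the reacting atoms off the drawing: `Fc1ccccc1[C@@H:4]([CH:1]=[CH2:3])[O:5][C:2]#[N:6]>>Fc1ccccc1/[CH:4]=[CH:1]\[CH2:3][N:6]=[C:2]=[O:5]`. As drawn, from left to right, this step is a [3,3]-sigmatropic rearrangement of an allylic cyanate or thiocyanate to an isocyanate or isothiocyanate.

The reactant, `[CH2:3]=[CH:1][C@@H:4]([O:5][C:2]#[N:6])c1ccccc1F`, is built around one carbon, C4, which bears a hydrogen, an ortho-fluorophenyl ring, a vinyl group made up of C1 and C3, and the oxygen O5. C4 is drawn as a stereocentre. The fluorine sits on the ring carbon next to the one joined to C4, and none of the ring's bonds is among those that change. O5 carries the cyano group, with C2 triple-bonded to N6, and N6 is the open end of that group. On the other arm, C1 bears one hydrogen and C3 is the methylene end of the vinyl group.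

The reacting atoms run as a chain: N6, C2, O5, C4, C1, C3. Its two ends are joined, as N6-C3 forms. Inside the chain, O5-C4 breaks, which takes the oxygen off the carbon that holds the aryl ring. The other four bonds of the chain change order. C2-O5 rises to a double bond and N6-C2 drops to a double bond. C4-C1 rises to a double bond and C1-C3 drops to a single bond. At the saddle point the reacting atoms form a ring of six atoms.

The product, `[O:5]=[C:2]=[N:6][CH2:3]/[CH:1]=[CH:4]\c1ccccc1F`, has a new isocyanate group on the methylene C3 and a new alkene between C1 and C4, drawn cis, with the aryl ring and C3 on the same side. C4 is no longer a stereocentre.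

Gas phase, electronic energies, barriers from the reactant at its lowest located minimum; the geometries come from B3LYP-D3(BJ)/def2-SVP. This step's barrier is 13.4 kcal/mol at B3LYP-D3(BJ)/def2-SVP and 19.4 kcal/mol at ωB97M-V/def2-TZVP: it moves by +6.0 kcal/mol. Among the 165 steps of its class computed alike the median move is +5.1 kcal/mol; between +4.1 kcal/mol and +6.9 kcal/mol lie eight of ten: this step lies inside that span. The barrier at B3LYP-D3(BJ)/def2-SVP with the class's median added came within 1.8 kcal/mol of the barrier at ωB97M-V/def2-TZVP in eight of ten or more of these steps: allow for as much on a next step of the class. On this step itself 13.4 kcal/mol with the median added gives 18.5 kcal/mol, 0.9 kcal/mol from the 19.4 kcal/mol at ωB97M-V/def2-TZVP: within that allowance.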